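Good morning, everyone. Here is today's step as drawn: `C/[N+:6]([O-:4])=[CH:8]/C1CC1.C/[CH:9]=[CH:1]/CC#N>>C[N:6]1[O:4][C@@H:9](C)[C@H:1](CC#N)[C@@H:8]1C1CC1`. What sits on the reacting atoms? In the left-hand molecule, C8 carries a cyclopropyl group and one hydrogen, and its neighbour N6 carries a methyl group and O4. In the alkene, C9 carries a methyl group, and C1 carries a methylene group that ends in the cyano group.

As drawn, from left to right, this step is a 1,3-dipolar cycloaddition of a nitrone to an alkene.

Which bonds have to change? Compare the two sides and you can read it off. C8-C1 forms, and O4-C9 forms. C8-N6 drops to a single bond, and C1-C9 drops to a single bond. The product holds a ring of five atoms: N6, O4, C9, C1 and C8.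

Now to the calculation. The saddle point and the minima on both sides were optimised at B3LYP-D3(BJ)/def2-SVP, and every other level you meet today is a single point on those geometries. At the saddle point, the reacting atoms form a ring of five atoms, and the shape is endo, with methyl as the reference group. What is open? How high is the barrier, and how far does that number differ from level to level? What reaction energy does each level give?

First, the convention: here the level is B3LYP-D3(BJ)/def2-SVP in the gas phase, energies are told in electronic energy and a barrier is measured from the separated molecules, save where something else is named.

Let us take the shifts before the barriers. What does a change of basis set alone do? Going from B3LYP-D3(BJ)/def2-SVP to B3LYP-D3(BJ)/def2-TZVP//B3LYP-D3(BJ)/def2-SVP, in electronic energy in the gas phase, raises the barrier, counted from the separated molecules, by 6.2 kcal/mol. Next, take a different density functional on a different basis set. Going from B3LYP-D3(BJ)/def2-SVP to M06-2X/6-31G(d)//B3LYP-D3(BJ)/def2-SVP, in electronic energy in the gas phase, raises the barrier, counted from the separated molecules, by 1.3 kcal/mol. The third single point changes both once again. Going from B3LYP-D3(BJ)/def2-SVP to ωB97X-D/def2-TZVP//B3LYP-D3(BJ)/def2-SVP, in electronic energy in the gas phase, raises the barrier, counted from the separated molecules, by 7.7 kcal/mol.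

And the barriers themselves? In the calculation, with the saddle point and the minima on both sides kept as optimised at B3LYP-D3(BJ)/def2-SVP, the barrier in electronic energy above the separated molecules in the gas phase comes to 11.8 kcal/mol at B3LYP-D3(BJ)/def2-SVP, 18.0 kcal/mol at B3LYP-D3(BJ)/def2-TZVP, 13.1 kcal/mol at M06-2X/6-31G(d) and 19.5 kcal/mol at ωB97X-D/def2-TZVP.

Now the reaction energies, in the same order of levels. At the geometry's own level, the calculation arrives at a -28.3 kcal/mol reaction energy in electronic energy between the separate, relaxed molecules of the two sides at B3LYP-D3(BJ)/def2-SVP in the gas phase. The first single point gives a -20.4 kcal/mol reaction energy in electronic energy between the separate, relaxed molecules of the two sides at B3LYP-D3(BJ)/def2-TZVP//B3LYP-D3(BJ)/def2-SVP in the gas phase. The second gives a -38.4 kcal/mol reaction energy in electronic energy between the separate, relaxed molecules of the two sides at M06-2X/6-31G(d)//B3LYP-D3(BJ)/def2-SVP in the gas phase. For the third, you have a -29.1 kcal/mol reaction energy in electronic energy between the separate, relaxed molecules of the two sides at ωB97X-D/def2-TZVP//B3LYP-D3(BJ)/def2-SVP in the gas phase.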